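`C[C:5](=[CH2:1])[O:9][CH2:3]/[CH:8]=[CH:7]/CO`

The bonds change within a ring of six reacting atoms at the saddle point, running C1, C5, O9, C3, C8, C7, and the optimised transition state has this ring in a boat shape. The reactant `C[C:5](=[CH2:1])[O:9][CH2:3]/[CH:8]=[CH:7]/CO` is an open chain. C5 carries a methyl group, a double bond to the methylene C1 and a single bond to O9. O9 is bound to the methylene C3. C3 is bound to C8, C8 is joined to C7 by a double bond, and C7 bears a hydroxymethyl group. In the product `C[C:5]([CH2:1][C@@H:7](CO)[CH:8]=[CH2:3])=[O:9]`, C1 is attached to C7. C1-C7 forms and O9-C3 breaks. C5-O9 rises to a double bond, which leaves a methyl ketone, and C3-C8 rises to a double bond, which leaves a vinyl group on C7. C1-C5 drops to a single bond, and C8-C7 drops to a single bond. C7 now carries four different groups and is a stereocentre. One bond forms, one breaks and four change their order, all in the same step.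

Saddle point and minima were optimised at B3LYP-D3(BJ)/def2-SVP in the gas phase; every other level enters as a single point on those geometries. How high is the barrier of this step, and by how much does the number differ when these structures are evaluated at another level? On the convention for the energies, what follows is electronic energy at B3LYP-D3(BJ)/def2-SVP in the gas phase wherever nothing else is named, with each barrier counted from the reactant at its lowest located minimum.

The differences between levels come before the barriers themselves. For the first of the two other levels, in electronic energy in the gas phase, the change from B3LYP-D3(BJ)/def2-SVP to M06-2X/6-31G(d)//B3LYP-D3(BJ)/def2-SVP raises the barrier, counted from the reactant at its lowest located minimum, by 7.7 kcal/mol. For the second, in electronic energy in the gas phase, the change from B3LYP-D3(BJ)/def2-SVP to ωB97X-D/def2-TZVP//B3LYP-D3(BJ)/def2-SVP raises the barrier, counted from the reactant at its lowest located minimum, by 6.2 kcal/mol.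

The barriers take the same order of levels: with the saddle point and the minima on both sides kept as optimised at B3LYP-D3(BJ)/def2-SVP, the barrier in electronic energy above the reactant at its lowest located minimum in the gas phase comes to 29.5 kcal/mol at B3LYP-D3(BJ)/def2-SVP, 37.3 kcal/mol at M06-2X/6-31G(d) and 35.8 kcal/mol at ωB97X-D/def2-TZVP.

What does the exchange of the ether for the ketone return in energy? At the geometry's own level the computed value is a reaction energy of -21.2 kcal/mol in electronic energy between the separate, relaxed molecules of the two sides at B3LYP-D3(BJ)/def2-SVP in the gas phase. The first single point yields a reaction energy of -20.8 kcal/mol in electronic energy between the separate, relaxed molecules of the two sides at M06-2X/6-31G(d)//B3LYP-D3(BJ)/def2-SVP in the gas phase. The second single point yields a reaction energy of -21.2 kcal/mol in electronic energy between the separate, relaxed molecules of the two sides at ωB97X-D/def2-TZVP//B3LYP-D3(BJ)/def2-SVP in the gas phase.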